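`COc1cccc(/[N:9]=[CH:4]/[CH:1]=[C:5](/C)[CH3:3])c1`

The bond to make is H3-N9 and the bond to break is H3-C3, in `COc1cccc(/[N:9]=[CH:4]/[CH:1]=[C:5](/C)[CH3:3])c1>>COc1cccc([NH:9]/[CH:4]=[CH:1]\[C:5](C)=[CH2:3])c1`. The step drawn here, read from left to right, is a [1,5] sigmatropic shift of hydrogen from a methyl group, cis to the imine carbon and facing the lone pair of nitrogen, to the nitrogen of a 1-azadiene, giving a dienamine.

The left-hand molecule is an imine of an aromatic amine: N9 is double-bonded to C4, and C1 is double-bonded to C5, with a single bond between C4 and C1. The aryl group on N9 is a benzene ring with a methoxy group meta to the nitrogen. C3 is a methyl carbon with three hydrogens, H3 among them, and C5 bears a second methyl group beside it. C4 and C1 carry one hydrogen each. The right-hand molecule is an isomer of the left-hand one, a secondary amine in which H3 is the one hydrogen on N9. With H3 moved, the chain changes its bonding: C4-N9 drops to a single bond, C1-C4 rises to a double bond, C5-C1 drops to a single bond and C3-C5 rises to a double bond. C3 is now a methylene end with two hydrogens. The chain of the product is a diene, with N9 attached at C4 and the methylene end C3 at the far end. As drawn, N9 and C5 stand cis across the new double bond between C4 and C1.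

Everything here is at B3LYP-D3(BJ)/def2-SVP in the gas phase, the geometries and harmonic frequencies too; throughout this class one molecule becomes another; both reaction energies are differences between the reactant and the product, each at its lowest located minimum, product side less reactant side; 298.15 K, every species an ideal gas at 1 atm. For this step the calculation gives a reaction energy of 1.0 kcal/mol in electronic energy and of 2.2 kcal/mol in free energy: its correction is +1.2 kcal/mol. The entropy term alone comes to +0.5 kcal/mol: as many molecules leave as entered, and what changes is mostly vibration; beside the entropy term stands +0.7 kcal/mol of zero-point energy and thermal enthalpy. Leaving the class aside and counting all 14,077 computed steps in which one molecule becomes another, none larger than 26 non-hydrogen atoms, the corrections centre on a median of 0.0 kcal/mol, with four in five between -1.7 kcal/mol and +2.8 kcal/mol; where no class is known, nothing is added to the electronic reaction energy; keep a margin of 2.8 kcal/mol. Set apart as this class, 71 counted steps show a median correction of +1.2 kcal/mol, with +0.7 kcal/mol to +2.0 kcal/mol for four in five; the step told here stands inside that range. On a further step of the class the estimate of the reaction energy in free energy is its electronic reaction energy plus 1.2 kcal/mol, give or take 0.8 kcal/mol, as far as that range reaches from the median; such a margin covers the correction alone and says nothing of how accurate either reaction energy is. On this step the coarser rule adds nothing: 1.0 kcal/mol against 2.2 kcal/mol computed, 1.2 kcal/mol apart, inside the coarser rule's margin of 2.8 kcal/mol. With the class's median, 1.0 kcal/mol plus 1.2 kcal/mol, the estimate for this step, 2.2 kcal/mol, meets the computed value to the tenth; on this step the class's rule is the closer of the two.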